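`C=[C:2]1[C:9](=O)[CH:3](C)[CH:1]1C`

The bonds to be made and broken all join atoms among C1, C2, C3 and C9 in the reaction `C=[C:2]1[C:9](=O)[CH:3](C)[CH:1]1C>>C/[CH:3]=[CH:1]/C.C=[C:2]=[C:9]=O`. The class of this step gathers steps that start from one molecule, drawn from two public data sets and recomputed alike, in each of which, as here, two carbon-carbon bonds break and two carbon-carbon single bonds become double bonds. Membership goes by the changing bonds and by which of them share an atom, not by what else the molecule bears; the largest member has 10 non-hydrogen atoms.

The reactant is a cyclobutanone with four carbons in its ring. C9 is the carbonyl carbon and is bonded to C2 and C3, while C1 is bonded to C2 and C3. C2 bears an exocyclic methylene group through a double bond and carries no hydrogen. C3 and C1 each bear one methyl group and one hydrogen. C9 bears the carbonyl oxygen and carries no hydrogen. C3-C9 breaks and C1-C2 breaks; these two bonds lie on opposite sides of the ring and share no atom. C3-C1 rises to a double bond, and C9-C2 rises to a double bond. At the saddle point the reacting atoms form a ring of four atoms. The ring is gone from the products, which are two separate molecules. One is the butene `C/[CH:3]=[CH:1]/C`, drawn trans, in which C3 and C1 each now bear a methyl group, a hydrogen and the new double bond. The other is propadienone, `C=[C:2]=[C:9]=O`, a chain in which C2 now has double bonds to the methylene carbon and to C9, and C9 has double bonds to C2 and to oxygen.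

Electronic energies in the gas phase, barriers from the minimum at the reactant end of the path; both levels on geometries from B3LYP-D3(BJ)/def2-SVP. At M06-2X/def2-TZVP this step's barrier is 62.3 kcal/mol, at ωB97M-V/def2-TZVP 65.0 kcal/mol: a move by +2.7 kcal/mol. Among the 67 steps of its class computed alike the median move is +2.1 kcal/mol; between -0.6 kcal/mol and +3.0 kcal/mol lie eight of ten: this step lies inside that span. A median move of +2.1 kcal/mol is less than the scatter around it: the allowance counts for more than the median; for a next step computed alike expect the barrier at ωB97M-V/def2-TZVP within 2.7 kcal/mol of its barrier at M06-2X/def2-TZVP plus the class's median: the sum lay that near in eight of ten or more of the steps counted. This step's own barriers, 62.3 kcal/mol at M06-2X/def2-TZVP and 65.0 kcal/mol at ωB97M-V/def2-TZVP, differ by 2.7 kcal/mol; the sum with the median, 64.4 kcal/mol, is 0.6 kcal/mol off, within the allowance. This step is itself among the 67 steps counted.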